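What barrier does this step have in each of two kinds of calculation on one set of geometries, where does it stand among the steps of its class, and what is to be allowed for on a next step of that class? In `C[CH:1](C)[CH:4]=O.N[CH:6](N)O>>N[C:6](N)(O)[CH:4]=O.C[CH2:1]C`, C1 carries two methyl groups and one hydrogen and is bonded to C4, the carbon of an aldehyde group, while C6 carries two amino groups, one hydroxyl group and H6. The steps classed with this one are steps that start from two molecules, taken from a public data set and computed anew; they share one pattern of bonds with it: a carbon-carbon bond forms, a carbon-hydrogen bond forms, a carbon-carbon bond breaks and a carbon-hydrogen bond breaks. The sorting looks at the changing bonds and at which of them share an atom, at nothing beyond in the molecules; the members hold up to 10 non-hydrogen atoms. The aldehyde `C[CH:1](C)[CH:4]=O` is isobutyraldehyde, and its partner `N[CH:6](N)O` is diaminomethanol, a molecule with a single carbon atom. Two bonds break: C1-C4, which links the aldehyde group to its branched carbon, and C6-H6 in the partner. Two bonds form: C6-C4 between the two molecules, and H6-C1. At the saddle point the reacting atoms C1, C4, C6 and H6 form a ring of four atoms, joined in that order. What is new in the products is the C6-C4 bond of `N[C:6](N)(O)[CH:4]=O`, where C6 now bears the aldehyde group, and the H6-C1 bond of propane, `C[CH2:1]C`, where C1 now bears the former H6. On geometries from B3LYP-D3(BJ)/def2-SVP throughout: electronic energies in the gas phase, with barriers from the separated molecules. This step's barrier reads 69.2 kcal/mol at B3LYP-D3(BJ)/def2-SVP and 80.9 kcal/mol at ωB97M-V/def2-TZVP, a move by +11.7 kcal/mol. For that change the class's median is +5.7 kcal/mol over 86 steps computed alike; eight of ten lie between +4.0 kcal/mol and +8.3 kcal/mol; this step lies over the upper end of that span. For a next step of this class computed alike, add the class's median to its barrier at B3LYP-D3(BJ)/def2-SVP and allow 2.6 kcal/mol either way for the barrier at ωB97M-V/def2-TZVP: eight of ten or more of the counted steps lay inside. For this step the sum of 69.2 kcal/mol and the median is 74.9 kcal/mol; the barrier at ωB97M-V/def2-TZVP is 80.9 kcal/mol, 6.0 kcal/mol away, outside the allowance; without the median the distance is 11.7 kcal/mol. The 86 steps counted include this step.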